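`[H]/[N:7]=[C:6](/O)[CH:4](N)[CH:5]=O`

Question: how does the formyl carbon C5 in `[H]/[N:7]=[C:6](/O)[CH:4](N)[CH:5]=O` travel from C4 to N7 to give `N/[CH:4]=[C:6](\O)[NH:7][CH:5]=O`, and how high is the barrier on that path?

Start with what the drawn structures show. C4 is a saturated carbon that carries an amino group, a hydrogen, the formyl carbon C5 and the carbon C6. C6 bears a hydroxyl group and is doubly bonded to N7, which carries a hydrogen. In the product, C5 is still a formyl carbon, but it is attached to N7. The bond C5-N7 forms. The bond C4-C5 breaks. The bond C4-C6 rises to a double bond, and C6-N7 drops to a single bond. The reacting atoms C4, C6, N7 and C5 form a ring of four atoms at the transition state.

What would one expect from these structures alone? The forecaster pictured the lone pair on N7 adding to the carbonyl carbon C5. It reasoned that this addition should come before the cleavage, since C5 was thought to be a good acceptor and N7 a good donor. The forecaster thought that C4-C5 would give way only once C5 was bonded to N7. The profile through the single saddle was therefore expected to show two phases, bond making and then bond breaking. The forecaster judged that the four-membered arrangement should cost energy, and it reasoned that the nucleophilic nitrogen would soften that cost. The saddle was expected roughly midway along the path, since the forecaster thought that the energetic payoff would come only with the cleavage.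

Now the path itself, from the reactant end. Two conventions are needed. For the energies, barriers are counted from the minimum at the reactant end of the path; unless something else is named they are given in electronic energy, in the gas phase, at B3LYP-D3(BJ)/def2-SVP. For the bonds, by bond order is meant the Wiberg bond order in the IAO basis, by charge the IAO charge.

The place to look at the start of the stretch is the pair of bonds around C5. There, 1% into the stretch of the path in which the bonds change, the electronic energy at B3LYP-D3(BJ)/def2-SVP in the gas phase stands at 16.1 kcal/mol above the minimum at the reactant end of the path; C5-N7 is 2.66 Å long (bond order 0.04), C4-C5 is 1.61 Å long (0.86).

The next place to look is the region around the top of the profile, again at the same two bonds. In the calculation, 49% into that stretch the energy stands at 52.7 kcal/mol; C5-N7 is 1.90 Å long (bond order 0.48), C4-C5 is 2.16 Å long (0.28).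

How high is the top? The path passes over a 53.0 kcal/mol barrier in electronic energy above the minimum at the reactant end of the path at B3LYP-D3(BJ)/def2-SVP in the gas phase. A single-point energy on the same geometries gives a 55.6 kcal/mol barrier in electronic energy above the minimum at the reactant end of the path at ωB97M-V/def2-TZVP//B3LYP-D3(BJ)/def2-SVP in the gas phase. On the height, the blind forecast of 35.0 kcal/mol for the barrier in electronic energy above the minimum at the reactant end of the path at B3LYP-D3(BJ)/def2-SVP in the gas phase came out 18.0 kcal/mol too low.

Where does the transition state lie? The transition state comes at 47% of the stretch of the path in which the bonds change. As to its position, the blind forecast that the transition state would be central holds: judged by how far the bond changes have come, the transition state is central.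

Which of the two bonds has moved further there? The computed bond orders say that at the transition state, C4-C5 is further along than C5-N7. Concerning the sequence along the whole path, the blind forecast that C5-N7 would change before C4-C5 along the path is one that the numbers lean against: they put C4-C5 ahead, though not by enough on every measure for a firm call.

There remains the shape of the profile. The forecast that the path would run in two stages does not hold: the path runs in one stage.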